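A: The forecaster reasoned from this drawing: `S1[C@](SC[C@H]([N:8](CCC[CH2:1][Br:2])C)C1)(C#N)c1ccc(Cl)cc1>>c1c([C@]2(C#N)SC[C@@H](CS2)[N+:8]2(C)[CH2:1]CCC2)ccc(Cl)c1.[Br-:2]`. It reasoned that two neutral centres would become a cation and an anion.

B: Name the step for me.

A: What happens here is a ring closure in which an amine displaces bromide from its own chain.

B: What should stabilise those charges?

A: The forecaster assumed that only the attraction inside the ion pair would stabilise them. It expected the bromide to stay close to the new ammonium centre.

B: Then what should help the step?

A: The forecaster judged the tertiary nitrogen N8 a fairly good nucleophile. It thought the primary carbon C1 would be open to attack. It reasoned that bromide would be a better leaving group than chloride.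

B: And the ring?

A: The forecaster argued that closing a five-membered ring would carry little penalty. It thought the tether would pre-organise the reactants.

B: What yardstick should set the height?

A: The forecaster reasoned from reactions of amines with methyl halides between separate molecules, and it expected the tether to bring this step beneath them.

B: And the geometry at the transition state?

A: The forecaster expected the carbon-bromine bond to be stretched a good deal, since charge separation should pay off only then. It pictured N8-C1 as fairly advanced there.

B: Now the calculation. What stands behind its numbers?

A: The neural network potential OrbMol v2 yielded both geometries and energies. The scale is gas-phase electronic energy, from the reactant-side minimum, except where stated.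

B: How high is the step?

A: The calculation returns a barrier of 27.6 kcal/mol. The blind guess of 22.0 kcal/mol for the barrier ended up 5.6 kcal/mol too low. The path began from one starting conformer.

B: And the balance between the two sides?

A: The step comes with a reaction energy of 3.6 kcal/mol, from the first minimum to the last, with the products still together as an ion pair.

B: Now the bonds.

A: Bond orders are Wiberg values, by GFN2-xTB. Take the breaking bond: the optimised structures have a C1-Br2 separation of 1.95 Å at the start of the path and C1-Br2 at 2.54 Å in the transition state. The forecast of 2.60 Å for C1-Br2 proved 0.06 Å too long.

B: What is its bond order at the transition state?

A: The computed structure has C1-Br2 with a bond order of 0.52.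

B: And the forming bond?

A: The same structure has N8-C1 with a bond order of 0.36. Its computed lengths are N8-C1 at 1.51 Å at the path's product end and N8-C1 at 1.96 Å at the saddle point. The guess of 2.05 Å for N8-C1 was 0.09 Å too long. The potential aims to copy ωB97M-V in def2-TZVPD. The reaction energy is uphill only because nothing solvates the ions in the gas phase: in a polar solvent such a ring closure runs downhill, to the ammonium salt.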